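`CC(C)[C@H]1Cc2o/c(=N\c3ccccc3)sc2[C:5](=[O:2])C1.[RuH2:1]<-1<-2(<-[P](C(C)C)(C(C)C)CC[NH:6]2CC[P]1(C(C)C)C(C)C)<-[C-]#[O+]`

Both sides of this step carry the same organic frame, a six-membered carbocycle with an isopropyl group, fused to a five-membered ring of oxygen and sulfur that bears a phenylimino group, and Ru1 keeps its unnamed hydride throughout. Here is the step: `CC(C)[C@H]1Cc2o/c(=N\c3ccccc3)sc2[C:5](=[O:2])C1.[RuH2:1]<-1<-2(<-[P](C(C)C)(C(C)C)CC[NH:6]2CC[P]1(C(C)C)C(C)C)<-[C-]#[O+]>>CC(C)[C@H]1Cc2o/c(=N\c3ccccc3)sc2[C@@H:5]([O-:2])C1.[RuH+:1]<-1<-2(<-[P](C(C)C)(CC[NH:6]2CC[P]1(C(C)C)C(C)C)C(C)C)<-[C-]#[O+]`. The step is the shift of a hydride from a pincer complex of ruthenium to a carbonyl group, as far as the ion pair. On the left, C5 is a ketone carbon with O2 on it, and H1 is a hydride on Ru1. In the drawing C5-H1 forms while Ru1-H1 breaks. Coordinates and energies stem from a neural network potential named OrbMol v2. The two drawn molecules make up a single complex at the start. At the start Ru1 bears carbon monoxide and an amine pincer with two diisopropylphosphino arms. N6 sits on Ru1 and carries H6, and an ethylene link runs from it to each phosphorus. This is one step of the cycle, from a complex taken as formed. On the right, the drawing gives an alkoxide at O2, a cationic ruthenium, and C5 as a defined stereocentre. Does H6 stay on N6 once O2 carries the charge? Does H1 part from Ru1 altogether? How far along is the hydride at the transition state, and what does the climb cost? No bond lengths are given for the start and the end, as too few were checked. At the transition state C5-H1 reads 1.56 Å. Ru1-H1 is 1.76 Å at the transition state. The angle Ru1-H1-C5 is 146° at the saddle. O2-C5 is 1.26 Å at the saddle point. N6-H6 is 1.03 Å at the saddle, and at the transition state O2···H6 measures 1.99 Å. The angle N6-H6-O2 is 152° at the transition state. At the transition state Ru1-N6 reads 2.19 Å. At the end H6 is still on N6 and holds O2, and the two ions lie together as a pair. At the end H1 still bridges to Ru1, though no bond is drawn. Now the energies. OrbMol v2 was fitted to ωB97M-V/def2-TZVPD; a small network taught at this level on like steps corrected its electronic energies. Zero-point energy is left out of the electronic energies, while a hydrogen moves in this step. The zero is the starting form, in gas-phase electronic energy. The forward step takes a climb of 9.2 kcal/mol to the saddle point. One arrangement and conformer of the partners was followed, and a lower one is not ruled out. The step ends 7.0 kcal/mol above its start. That leaves 2.2 kcal/mol for the reverse step. One barrier of the step, forward or back, lies near the error of the method.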